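Let us take this case the way the forecaster had to take it. What could the forecaster see? The drawn reactant `FC(F)[C:6]#[C:1][CH2:7][O:3][CH:9]=[CH2:4]`, the drawn product `FC(F)[C:6]([CH2:4][CH:9]=[O:3])=[C:1]=[CH2:7]`, and which bonds change. What stayed hidden? Every number of the calculation.

Read the drawing with me. A vinyl group hangs on O3 through C9, with C4 as its free end. O3 is also tied to the methylene carbon C7, and C7 is joined to C1 of the triple bond. The other alkyne carbon, C6, bears the difluoromethyl group. C4-C6 forms and O3-C7 breaks. The reacting atoms C4, C9, O3, C7, C1 and C6 make up a ring of six atoms at the transition state. In the product you find an aldehyde at C9 and an allene running from C6 through C1 to C7.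

How did the reasoning go from there? The forecaster pictured a single pericyclic shift without an intermediate. It reasoned that bending the straight alkyne toward an allene would add to the cost of the climb. The difluoromethyl group was thought to help the new bond at C6, and the oxygen lone pairs were mistakenly thought to steady C7 as its bond stretches, when in fact O3 is the atom leaving C7 and donates toward C9 instead. The forecaster judged both effects small and built its guess for the barrier on that. On the geometry, the forecaster argued that the breaking of the carbon-oxygen bond should run ahead of the making of the carbon-carbon bond, since that bond was thought to be polarized from the start. It expected a stretched O3-C7 and a still longer C4-C6. The forecaster concluded that the transition state would be central.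

Now to the optimised saddle point, and you can begin with the new bond. How close have the two carbons come? The structure has C4-C6 at 1.99 Å at the transition state, against C4-C6 at 1.52 Å at the product end of the path. The blind forecast of 2.25 Å for C4-C6 at the transition state was 0.26 Å too long. And the bond to oxygen? From O3-C7 at 1.41 Å at the reactant end of the path it has gone to O3-C7 at 1.54 Å at the transition state. For this second distance, the forecast of 1.95 Å for O3-C7 was 0.41 Å too long.

Lengths are one measure and bond orders another. A word on terms: by bond order is meant the Wiberg bond order in the IAO basis, by charge the IAO charge, at B3LYP-D3(BJ)/def2-SVP. The saddle point shows a C4-C6 bond order of 0.43 at the transition state and an O3-C7 bond order of 0.77. How far along is that? C4-C6 stands at 44% of its change in bond order, and O3-C7 stands at 18% of its change in bond order. The guess that the breaking of O3-C7 would run ahead of the making of C4-C6 does not hold. On average the two forming and breaking bonds stand at 31% of their change in bond order. Where, then, does the saddle point lie along the path? The blind forecast that the transition state would be central does not hold: this is an early transition state.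

That leaves the height of the climb. You need the convention before any energy: what follows is free energy (low modes after Grimme, 1 M) at ωB97M-V/def2-TZVP on geometries from B3LYP-D3(BJ)/def2-SVP in the gas phase wherever nothing else is named, with each barrier counted from the reactant at its lowest located minimum. For the whole reaction the calculation finds a reaction energy in free energy (low modes after Grimme, 1 M) between the separate, relaxed molecules of the two sides at ωB97M-V/def2-TZVP//B3LYP-D3(BJ)/def2-SVP in the gas phase that comes to -26.3 kcal/mol. The way up to the saddle point carries a barrier in free energy (low modes after Grimme, 1 M) above the reactant at its lowest located minimum at ωB97M-V/def2-TZVP//B3LYP-D3(BJ)/def2-SVP in the gas phase that comes to 27.9 kcal/mol. As to that height, the blind forecast of 30.0 kcal/mol for the barrier in free energy (low modes after Grimme, 1 M) above the reactant at its lowest located minimum at ωB97M-V/def2-TZVP//B3LYP-D3(BJ)/def2-SVP in the gas phase was 2.1 kcal/mol too high.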